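Which bonds change in `COC[C:3]#[N+:1][N-:10][C:4]1=[C:7]([CH3:9])CCCC1>>COC/[CH:3]=[N:1]/[N:10]=[C:4]1/CCCC[C:7]1=[CH2:9]`, and how far apart do the two computed barriers of this step stand? C3, the nitrile carbon, carries a methoxymethyl group and a triple bond to N1, which bears the formal positive charge. N10 bears the formal negative charge and links N1 to C4, a carbon of a six-membered ring. C4 is double-bonded to its ring neighbour C7, and C7 carries the methyl carbon C9, one of whose hydrogens is H9.

As drawn, from left to right, this step is a [1,6] shift of hydrogen from a methyl group, cis to the dipole on the far carbon of the vinyl group, to the nitrile carbon of an N-vinyl nitrile imine, giving an azine. This shift is one of two rival steps of this nitrile imine, and this calculation does not show it to beat the other, ring closure to a 4H-pyrazole.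

The atoms C9, C7, C4, N10, N1 and C3 form a chain, and H9 passes from one end of it to the other. The H9-C9 bond breaks and the H9-C3 bond forms. C9-C7 rises to a double bond, C7-C4 drops to a single bond and C4-N10 rises to a double bond. N1-C3 drops to a double bond. The product is an uncharged azine, in which C3 bears the former H9 beside its methoxymethyl group and C7 bears a methylene end.

Counted from the reactant at its lowest located minimum: electronic energies, gas phase, geometries from B3LYP-D3(BJ)/def2-SVP throughout. At B3LYP/def2-SVP this step's barrier is 28.0 kcal/mol, at B3LYP-D3(BJ)/def2-SVP 26.7 kcal/mol: a move by -1.3 kcal/mol. Its class, 99 steps computed alike, has a median of -2.5 kcal/mol for that change, with eight of ten from -3.3 kcal/mol to -0.9 kcal/mol: this step lies inside that span. The barrier at B3LYP-D3(BJ)/def2-SVP of a next step computed alike is estimated by its barrier at B3LYP/def2-SVP with the class's median added, give or take 1.6 kcal/mol: the sum lay that near in eight of ten or more of the steps counted. The bare distance between this step's two barriers is 1.3 kcal/mol; once the median is added the distance is 1.2 kcal/mol (the sum: 25.5 kcal/mol): within the allowance. This step is itself among the 99 steps counted.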